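The drawn structures set three partners side by side: `c1cc(c(cc1)C(NC[C@@H]1[C@@H]([OH:6])[C@@H](O)CO1)=O)Cl.c1[n+:2](ccc(N2CCCC2)c1)[C:7](C(C)C)=O.O=C(C(C)C)[O-:8]>>c1(ccccc1Cl)C(NC[C@H]1OC[C@H](O)[C@@H]1[O:6][C:7](=O)C(C)C)=O.CC(C)C(=O)[OH:8].[n:2]1ccc(N2CCCC2)cc1`. The substrate `c1ccc(c(Cl)c1)C(NC[C@@H]1[C@@H]([OH:6])[C@@H](O)CO1)=O` is a five-membered ring holding one ring oxygen and two hydroxyl groups; the hydroxyl oxygen O6 stands on the ring carbon next to the carbon that bears the amide side chain. The isobutyryl pyrrolidinopyridinium `C1CN(c2cc[n+:2](cc2)[C:7](=O)C(C)C)CC1` carries the positive formal charge on N2, which is bonded to the carbonyl carbon C7. The isobutyrate `O=C(C(C)C)[O-:8]` carries the negative formal charge on O8. Between the two sides O6-C7 forms, C7-N2 breaks, O6-H6 breaks and H6-O8 forms. What happens here is an acyl transfer from an acyl pyridinium ion to an alcohol, with a carboxylate taking the proton.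

The forecaster saw the drawings, the bonds that change, the method and what was asked, and no number. The forecaster pictured the reactants in the gas phase as a tight ion pair. The carboxylate would sit against the cation. That binding should be strong, but the forecaster reasoned that the charges would stay paired at the saddle point, so charge separation would be no part of the cost. The forecaster expected the cost to come from reorganising the ion pair, from the isopropyl group next to C7 and from some hindrance to the approach of the secondary ring alcohol. The pyrrolidino group should also make the acyl group less electrophilic by delocalising the positive charge. Against that, the proton relay should be nearly ideal. The forecaster inferred a barrier height from that balance. For the transition state, the forecaster expected the new carbon-oxygen bond to be well advanced but long, since the carbonyl carbon would pyramidalise only partly before the leaving group departed. The forecaster reasoned that an alkoxide was much more basic than a carboxylate, so the proton should not move fully until the oxygen attack was well under way. It reasoned that the proton would have to be substantially shared for O6 to become nucleophilic. The forecaster guessed a length for O6-C7 and one for O6-H6 from this.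

Structures and energies were obtained with a neural network potential named OrbMol v2. The potential stands in for ωB97M-V/def2-TZVPD. Electronic energies were corrected by a small network trained on related steps at the potential's target DFT level. The zero is the path's first minimum, with gas-phase electronic energy; in that minimum the molecules form a single complex. The step as drawn carries a 14.3 kcal/mol barrier. The blind forecast of 13.0 kcal/mol for the barrier lay 1.3 kcal/mol too low. Its overall energy balance is a -7.1 kcal/mol reaction energy, between the minima at either end, with the products together as one complex. The barrier is counted from a single conformer and arrangement of the partners, and a lower one is not ruled out.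

Bond orders are Wiberg's, computed with GFN2-xTB. For the departing pyridine nitrogen, the reactant has C7-N2 of length 1.46 Å at the reactant end and the transition state has C7-N2 measuring 1.54 Å in the transition structure. The same bond carries a C7-N2 bond order of 0.80. Around O8, the product has H6-O8 measuring 0.99 Å at the product end. The transition state has H6-O8 at 1.22 Å in the transition state and an H6-O8 bond order of 0.41. The hydroxyl group of the substrate shows an O6-H6 bond order of 0.41. Its reactant geometry has O6-H6 measuring 0.99 Å at the start of the path, and the saddle point has O6-H6 at 1.18 Å in the transition state. The guess of 1.20 Å for O6-H6 turned out 0.02 Å too long. Turning to the attacking oxygen, the calculation assigns an O6-C7 bond order of 0.38. The product has O6-C7 measuring 1.37 Å in the path's last minimum, and the optimised saddle point has O6-C7 of length 1.84 Å at the saddle point. The guess of 1.75 Å for O6-C7 came out 0.09 Å too short. Zero-point energy is missing from the electronic energies, while a hydrogen moves in this step. The drawing leaves out a hydrogen bond from a hydroxyl hydrogen that stays on its atom to an oxygen (two bonds from O8), present at all three points. A hydrogen bond that is not drawn joins a hydrogen on nitrogen of the substrate that stays on its atom to O8 at the start and at the saddle point. At the end of this path the pyridine has left the carbon; a shallow tetrahedral adduct on the way is not ruled out at the reference level.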